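Notes to self: benzonitrile sulfide plus ethene, `c1ccc([C:1]#[N+:3][S-:6])cc1.[CH2:7]=[CH2:2]>>c1ccc([C:1]2=[N:3][S:6][CH2:2][CH2:7]2)cc1`. Reading the drawing, the phenyl ring sits on C1, the carbon end of the C1-N3 triple bond. N3 carries the formal plus, and S6, at the other end of the chain, carries the formal minus. In `[CH2:7]=[CH2:2]`, C7 and C2 are plain methylene ends with no group on either. Two bonds form, C1-C7 and S6-C2. C1-N3 drops to a double bond and C7-C2 drops to a single bond. The drawn product `c1ccc([C:1]2=[N:3][S:6][CH2:2][CH2:7]2)cc1` has a five-membered ring of C1, N3, S6, C2 and C7, with the phenyl ring still on C1 and both formal charges gone.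

The saddle point and the minima on both sides were optimised at B3LYP-D3(BJ)/def2-SVP. Every other level here is a single point on those geometries. What I want on record for this one saddle point: which way does each level shift the barrier from the geometry's own level, and by how much? How high is the barrier at each level? And what is the reaction energy at each?

For these notes, barriers are counted from the separated molecules; unless something else is named they are given in electronic energy, in the gas phase, at B3LYP-D3(BJ)/def2-SVP.

Shifts come next. Keep the functional of the geometry and swap the basis set alone: in electronic energy in the gas phase, the change from B3LYP-D3(BJ)/def2-SVP to B3LYP-D3(BJ)/def2-TZVP//B3LYP-D3(BJ)/def2-SVP raises the barrier, counted from the separated molecules, by 2.1 kcal/mol. Now keep the basis set of the geometry and swap the functional: in electronic energy in the gas phase, the change from B3LYP-D3(BJ)/def2-SVP to ωB97X-D/def2-SVP//B3LYP-D3(BJ)/def2-SVP raises the barrier, counted from the separated molecules, by 3.5 kcal/mol. Keeping that second functional and changing the basis set as well, in electronic energy in the gas phase, the change from B3LYP-D3(BJ)/def2-SVP to ωB97X-D/6-311+G(d,p)//B3LYP-D3(BJ)/def2-SVP raises the barrier, counted from the separated molecules, by 5.1 kcal/mol. The remaining level brings a third functional, paired with the basis set of the first single point: in electronic energy in the gas phase, the change from B3LYP-D3(BJ)/def2-SVP to M06-2X/def2-TZVP//B3LYP-D3(BJ)/def2-SVP raises the barrier, counted from the separated molecules, by 5.2 kcal/mol.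

Then the barriers themselves, in the same order. The geometry's own level starts the row, and the calculation has a barrier in electronic energy above the separated molecules at B3LYP-D3(BJ)/def2-SVP in the gas phase that comes to 3.9 kcal/mol. The first single point gives a barrier in electronic energy above the separated molecules at B3LYP-D3(BJ)/def2-TZVP//B3LYP-D3(BJ)/def2-SVP in the gas phase that comes to 6.1 kcal/mol. Next in the row stands a barrier in electronic energy above the separated molecules at ωB97X-D/def2-SVP//B3LYP-D3(BJ)/def2-SVP in the gas phase that comes to 7.5 kcal/mol. Its neighbour, with the other basis set, is a barrier in electronic energy above the separated molecules at ωB97X-D/6-311+G(d,p)//B3LYP-D3(BJ)/def2-SVP in the gas phase that comes to 9.0 kcal/mol. The row ends with a barrier in electronic energy above the separated molecules at M06-2X/def2-TZVP//B3LYP-D3(BJ)/def2-SVP in the gas phase that comes to 9.2 kcal/mol.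

Now the whole step, from the two relaxed reactants to the relaxed ring, in that order again. The geometry's own level has a reaction energy of -45.5 kcal/mol in electronic energy between the separate, relaxed molecules of the two sides at B3LYP-D3(BJ)/def2-SVP in the gas phase. The first single point gives a reaction energy of -42.4 kcal/mol in electronic energy between the separate, relaxed molecules of the two sides at B3LYP-D3(BJ)/def2-TZVP//B3LYP-D3(BJ)/def2-SVP in the gas phase. After it comes a reaction energy of -52.6 kcal/mol in electronic energy between the separate, relaxed molecules of the two sides at ωB97X-D/def2-SVP//B3LYP-D3(BJ)/def2-SVP in the gas phase. The neighbouring entry is a reaction energy of -50.2 kcal/mol in electronic energy between the separate, relaxed molecules of the two sides at ωB97X-D/6-311+G(d,p)//B3LYP-D3(BJ)/def2-SVP in the gas phase. For the remaining level, the calculation has a reaction energy of -47.7 kcal/mol in electronic energy between the separate, relaxed molecules of the two sides at M06-2X/def2-TZVP//B3LYP-D3(BJ)/def2-SVP in the gas phase.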